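How high is the barrier for this azide shift, and how much does the number depend on the level of theory?

Let us begin with the drawing: `c1ccc(/[CH:6]=[CH:9]\[CH2:5][N:1]=[N+:4]=[N-:8])nc1>>c1ccc([C@@H:6]([N:8]=[N+:4]=[N-:1])[CH:9]=[CH2:5])nc1`. On the left, C6 carries the pyridine ring and is joined by a double bond to C9. C9 is bonded to C5, a methylene carbon, and C5 holds the azide group through N1, with N4 in the middle of the chain and N8 at its outer end. On the right, the azide group sits on C6 through N8, and N1 has become the terminal atom of the chain. The carbon that bears the pyridine ring now bears the azide as well, and C9 and C5 make up a vinyl group on C6. N8-C6 forms and N1-C5 breaks, C5-C9 rises to a double bond, and C9-C6 drops to a single bond. As drawn, from left to right, this step is a [3,3]-sigmatropic shift of an allylic azide (Winstein rearrangement).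

The saddle point of this step and the minima on both sides were optimised at B3LYP-D3(BJ)/def2-SVP, and every other level below is a single point on those same geometries. Two questions stay open. How high does the saddle point stand above the reactant? And how far apart do the numbers lie from one level to the next?

Before any energy, one convention: the level here is B3LYP-D3(BJ)/def2-SVP in the gas phase and the kind of energy electronic energy, save where another is named; a barrier is measured from the reactant at its lowest located minimum. The calculation finds a 26.5 kcal/mol barrier in electronic energy above the reactant at its lowest located minimum at B3LYP-D3(BJ)/def2-SVP in the gas phase. The step comes with a reaction energy of 5.2 kcal/mol in electronic energy between the reactant and the product, each at its lowest located minimum at B3LYP-D3(BJ)/def2-SVP in the gas phase.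

Now change the basis set alone, keeping the same geometries. That single point gives a 24.0 kcal/mol barrier in electronic energy above the reactant at its lowest located minimum at B3LYP-D3(BJ)/def2-TZVP//B3LYP-D3(BJ)/def2-SVP in the gas phase. With B3LYP-D3(BJ)/def2-SVP as the reference, B3LYP-D3(BJ)/def2-TZVP//B3LYP-D3(BJ)/def2-SVP gives a barrier, counted from the reactant at its lowest located minimum, that is 2.5 kcal/mol lower, in electronic energy in the gas phase. The step there comes with a reaction energy of 4.0 kcal/mol in electronic energy between the reactant and the product, each at its lowest located minimum at B3LYP-D3(BJ)/def2-TZVP//B3LYP-D3(BJ)/def2-SVP in the gas phase.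

From here on the basis set stays as it is and the functional changes, one level at a time. Next in line stands a 27.2 kcal/mol barrier in electronic energy above the reactant at its lowest located minimum at PBE0-D3(BJ)/def2-TZVP//B3LYP-D3(BJ)/def2-SVP in the gas phase. With B3LYP-D3(BJ)/def2-SVP as the reference, PBE0-D3(BJ)/def2-TZVP//B3LYP-D3(BJ)/def2-SVP moves the barrier, counted from the reactant at its lowest located minimum, by no more than 0.7 kcal/mol, which counts as about the same, in electronic energy in the gas phase. Beside that barrier stands a reaction energy of 3.9 kcal/mol in electronic energy between the reactant and the product, each at its lowest located minimum at PBE0-D3(BJ)/def2-TZVP//B3LYP-D3(BJ)/def2-SVP in the gas phase.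

Two further functionals remain on this basis set. The first of them brings a 28.4 kcal/mol barrier in electronic energy above the reactant at its lowest located minimum at ωB97M-V/def2-TZVP//B3LYP-D3(BJ)/def2-SVP in the gas phase. With B3LYP-D3(BJ)/def2-SVP as the reference, ωB97M-V/def2-TZVP//B3LYP-D3(BJ)/def2-SVP gives a barrier, counted from the reactant at its lowest located minimum, that is 1.9 kcal/mol higher, in electronic energy in the gas phase. With it comes a reaction energy of 2.1 kcal/mol in electronic energy between the reactant and the product, each at its lowest located minimum at ωB97M-V/def2-TZVP//B3LYP-D3(BJ)/def2-SVP in the gas phase.

The last one brings a 30.5 kcal/mol barrier in electronic energy above the reactant at its lowest located minimum at ωB97X-D/def2-TZVP//B3LYP-D3(BJ)/def2-SVP in the gas phase. With B3LYP-D3(BJ)/def2-SVP as the reference, ωB97X-D/def2-TZVP//B3LYP-D3(BJ)/def2-SVP gives a barrier, counted from the reactant at its lowest located minimum, that is 4.0 kcal/mol higher, in electronic energy in the gas phase. The step closes there with a reaction energy of 3.2 kcal/mol in electronic energy between the reactant and the product, each at its lowest located minimum at ωB97X-D/def2-TZVP//B3LYP-D3(BJ)/def2-SVP in the gas phase.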